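`CC[S:4]C.O=[N+]([O-])c1cccc([C:9](=[O:7])[O:1][OH:8])c1`

The sulfide in this step carries two different alkyl groups: S4 bears one methyl group and one ethyl group, and has no other neighbour. Its partner is a peroxy acid. A ring of six carbons holds a nitro group and, meta to it, the carbon C9; C9 is double-bonded to O7 and single-bonded to O1, O1 is joined to O8, and O8 carries H8. No labelled atom belongs to the ring or to the nitro group. The reaction as drawn is `CC[S:4]C.O=[N+]([O-])c1cccc([C:9](=[O:7])[O:1][OH:8])c1>>CC[S@@:4](C)=[O:8].O=[N+]([O-])c1cccc([C:9]([OH:7])=[O:1])c1`.

Reading the two sides atom by atom, O8 parts from O1 and ends on S4, which now has three neighbours, the two alkyl groups and O8, and is drawn with a defined configuration. H8 stays behind on the acid: on the product side it sits on O7, the former carbonyl oxygen of the peroxy acid. O1, once a peroxide oxygen, becomes the carbonyl oxygen on C9. The two oxygens on C9 thus exchange their roles, and the product of the acid is a carboxylic acid with the nitro group still on its ring. Nothing changes at the methyl group, the ethyl group, the ring or the nitro group. Counted over the whole reaction, two bonds form, two bonds break and two carbon-oxygen bonds change order. All of these changes belong to one reaction step. How high is the barrier of this transfer?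

Each number in a solvent rests on single points at the gas-phase geometries, in electronic energy at B3LYP-D3(BJ)/def2-SVP, and is set against the gas phase; the barrier is counted from the complex of the two partners; up to 0.5 kcal/mol counts as about the same. The calculation gives a barrier of 12.2 kcal/mol in the gas phase. The conductor-like model lowers the barrier by 2.7 kcal/mol in acetonitrile and lowers it by 1.4 kcal/mol in toluene. SMD lowers the barrier by 1.9 kcal/mol in acetonitrile and lowers it by 1.2 kcal/mol in toluene. Between the conductor-like model and SMD the barrier differs most for acetonitrile: by 0.8 kcal/mol, SMD's being the higher. The charges are IAO charges. The named atoms are the sulfur S4, the peroxide oxygens O8 and O1, the hydrogen H8, the carbonyl carbon C9 and the carbonyl oxygen O7; at them S4-O8 and H8-O7 form, O8-H8 and O8-O1 break, O1-C9 rises to a double bond and C9-O7 drops to a single bond. Signs aside, the named atoms bear 0.54 e more charge at the transition state than at the reactant end of the path. Of every 100 steps computed alike whose named atoms bear over 0.10 e more charge, signs aside, at the transition state, acetonitrile in the conductor-like model lowers the barrier in 62, leaves it about the same in 21 and raises it in 17: this step is one of the 62 with the lower barrier; in SMD acetonitrile lowers this step's barrier.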